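In `[CH:3]1=[CH:2][CH2:9][S:5][CH:6]=[CH:4]1>>[CH:3](/[CH:2]=[CH2:9])=[CH:4]/[CH:6]=[S:5]`, sulfur S5 sits in a six-membered ring between two kinds of carbon: C9, a methylene carbon bearing two hydrogens, and C6, a doubly bonded carbon bearing one hydrogen. Every other ring carbon also bears one hydrogen, and the ring carries no substituent. The step drawn here, read from left to right, is a six-electron ring opening of a 2H-thiopyran, in which the bond from sulfur to the saturated ring carbon breaks, to an open-chain thiocarbonyl compound with a cis middle double bond. The ring of the reactant holds the double bonds C2-C3 and C4-C6, linked through the single bond C3-C4. S5-C9 breaks. C2-C3 drops to a single bond, and C4-C6 drops to a single bond. C9-C2 rises to a double bond, C3-C4 rises to a double bond, and S5-C6 rises to a double bond. C9 is now a terminal methylene carbon, and S5 is a terminal sulfur bonded to C6 alone. Electronic energies in the gas phase, barriers from the reactant at its lowest located minimum; both levels on geometries from B3LYP-D3(BJ)/def2-SVP. This step's barrier reads 24.1 kcal/mol at B3LYP-D3(BJ)/def2-SVP and 31.9 kcal/mol at ωB97M-V/def2-TZVP, a move by +7.8 kcal/mol. The median move among 290 steps of its class computed alike is +8.0 kcal/mol; eight of ten of those steps lie between +7.2 kcal/mol and +8.5 kcal/mol: this step lies inside that span. The ωB97M-V/def2-TZVP barrier of a next step computed alike is estimated from its B3LYP-D3(BJ)/def2-SVP barrier by adding the class's median, and 0.8 kcal/mol is the allowance: eight of ten or more of the steps counted came within the allowance. Left as they are, this step's two barriers are 7.8 kcal/mol apart; once the median is added the distance is 0.2 kcal/mol (the sum: 32.1 kcal/mol): within the allowance. The 290 steps counted include this step.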